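`Clc1ccc([N:2]=[N+:1]=[N-:7])cc1.C[C:5]#[CH:8]`

Start with a ring of five atoms, the one in which the bonds change: N2, N1 and N7 come from one molecule, C8 and C5 from the other. Here is the reaction as drawn, labels in place: `Clc1ccc([N:2]=[N+:1]=[N-:7])cc1.C[C:5]#[CH:8]>>C[c:5]1[n:2](-c2ccc(Cl)cc2)[n:1][n:7][cH:8]1`. As drawn, from left to right, this step is a 1,3-dipolar cycloaddition of an azide to an alkyne.

Take the two molecules one at a time, and keep your pencil on the labels. In `[N-:7]=[N+:1]=[N:2]c1ccc(Cl)cc1` you have a chain of three nitrogen atoms. N2 carries the benzene ring, with the chlorine at the opposite corner of that ring; N1, in the middle, bears the formal plus charge; N7, at the end of the chain, bears the formal minus charge. In `[CH:8]#[C:5]C` you have a triple bond between C5 and C8. C5 carries the methyl group and C8 carries a hydrogen.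

Now read the product, `C[c:5]1[cH:8][n:7][n:1][n:2]1-c1ccc(Cl)cc1`. Go round its five-membered ring: from C5 to N2, from N2 to N1, from N1 to N7, from N7 to C8, and from C8 back to C5. You can see from this that two bonds form, N2-C5 and N7-C8, and these are what close the ring. The methyl group stays on C5, the neighbour of N2, and the hydrogen stays on C8, the neighbour of N7. What the drawing leaves open is the energy along the way and the distances between these atoms at each point, and those we take from the calculation.

Two conventions come with the walk: what follows is electronic energy at B3LYP-D3(BJ)/def2-SVP in the gas phase, with each barrier counted from the complex of the two partners, wherever nothing else is named. For the bonds, by bond order is meant the Wiberg bond order in the IAO basis, by charge the IAO charge.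

Watch two pairs of atoms as you go, N2 with C5 and N7 with C8. Once 1% of the stretch of the path in which the bonds change lies behind, the electronic energy at B3LYP-D3(BJ)/def2-SVP in the gas phase has come to 12.9 kcal/mol above the complex of the two partners; N2-C5 measures 2.54 Å (bond order 0.06), N7-C8 measures 2.46 Å (0.08).

Where does the transition state lie? The transition state is reached at 29% of the stretch of the path in which the bonds change. How high does the path climb? The calculation finds a barrier that comes to 20.3 kcal/mol above the complex of the two partners, in electronic energy at B3LYP-D3(BJ)/def2-SVP in the gas phase. Beside it stands a barrier that comes to 25.1 kcal/mol above the complex of the two partners, in electronic energy at ωB97M-V/def2-TZVP//B3LYP-D3(BJ)/def2-SVP in the gas phase.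

Taken over both new bonds, how far has the path come at that transition state? Early or late is judged here by the bond orders: on average the two forming bonds have come 22% of their way at the transition state (early under 40%, late over 60%), which makes it early; the place on the way, in per cent of the stretch, is a second measure. The path runs in one stage.

Keep walking toward the product end. Where do N2-C5 and N7-C8 stand further along? Once 50% of the stretch of the path in which the bonds change lies behind, the electronic energy at B3LYP-D3(BJ)/def2-SVP in the gas phase has come to 11.1 kcal/mol above the complex of the two partners; N2-C5 measures 2.09 Å (bond order 0.50), N7-C8 measures 1.78 Å (0.73).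

The path goes on beyond the point at 50% of that stretch: the energy there is still 74.5 kcal/mol above the minimum at the product end of the path. Over the step as drawn, you have a reaction energy that comes to -63.4 kcal/mol between the minima at the two ends of the path, in electronic energy at B3LYP-D3(BJ)/def2-SVP in the gas phase.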